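`CC(C)[C:8]#[N+:4][O-:5].C[C:2](C)=[CH2:1]`

Which bonds have to be made and broken between C8, N4, O5, C1 and C2 in `CC(C)[C:8]#[N+:4][O-:5].C[C:2](C)=[CH2:1]>>CC(C)[C:8]1=[N:4][O:5][C:2](C)(C)[CH2:1]1`?

As drawn, from left to right, this step is a 1,3-dipolar cycloaddition of a nitrile oxide to an alkene.

Two bonds have to be made, C8-C1 and O5-C2, and no bond is drawn as breaking outright. Two drawn bonds change order instead: C8-N4 drops to a double bond from the triple bond on the left, and C1-C2 drops to a single bond.

Take the molecules one at a time. The left-hand molecule, `CC(C)[C:8]#[N+:4][O-:5]`, is a chain of three atoms, C8, N4 and O5, with an isopropyl group on C8. N4 bears a formal positive charge, and O5, the terminal oxygen, bears a formal negative charge. Its partner, `C[C:2](C)=[CH2:1]`, is an alkene. C1 is the methylene end of its double bond, with two hydrogens, and C2 is the other alkene carbon, with two methyl groups and no hydrogen.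

The two ends of the chain meet the two alkene carbons: C8 pairs with the methylene end C1, and O5 pairs with C2, the carbon that holds the methyl groups. At the saddle point the reacting atoms form a ring of five atoms.

The product, `CC(C)[C:8]1=[N:4][O:5][C:2](C)(C)[CH2:1]1`, has a new ring of five atoms. C8 in it carries the isopropyl group and a double bond to N4, N4 and O5 bear no formal charge, and C2 carries O5 and its two methyl groups.

Electronic energies in the gas phase, barriers from the separated molecules; both levels on geometries from B3LYP-D3(BJ)/def2-SVP.

From B3LYP-D3(BJ)/def2-SVP to B3LYP-D3(BJ)/def2-TZVP this step's barrier goes from 8.4 kcal/mol to 11.4 kcal/mol: by +3.0 kcal/mol.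

Eight of ten of the 1,453 steps of its class computed alike show a move between +2.1 kcal/mol and +4.0 kcal/mol, with a median of +2.9 kcal/mol: this step lies inside that span.

What to allow for on a next step of this class computed alike: 1.1 kcal/mol around the barrier at B3LYP-D3(BJ)/def2-SVP with the class's median added, as in eight of ten or more of these steps.

For this step the sum is 11.3 kcal/mol and the barrier at B3LYP-D3(BJ)/def2-TZVP 11.4 kcal/mol: 0.1 kcal/mol apart, within the allowance.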